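At the reactant end of the path two molecules lie side by side, and every bond is still as drawn. One is `C/[N+:7]([CH2-:5])=[CH:3]\C#N`, in which the positively charged N7 carries a methyl group, a methylene carbon C5 with a formal negative charge, and a double bond to C3. C3 in turn bears one hydrogen and the cyano group. The other molecule is ethene, `[CH2:8]=[CH2:9]`, whose two carbons are C8 and C9.

What has to happen to reach the product `C[N:7]1[CH2:5][CH2:9][CH2:8][C@@H:3]1C#N`? The product is a saturated ring of five atoms: N7, C5, C9, C8 and C3. C3-C8 forms at the carbon with the cyano group. C5-C9 forms at the methylene end. C8-C9 drops to a single bond. The formal charges on N7 and C5 are gone in the product, and N7 ends as an amine nitrogen with three single bonds. The whole change is written `C/[N+:7]([CH2-:5])=[CH:3]\C#N.[CH2:8]=[CH2:9]>>C[N:7]1[CH2:5][CH2:9][CH2:8][C@@H:3]1C#N`, and the reacting atoms form a ring of five atoms at the transition state.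

Several things are left open by the drawings. Does the ring close in one go, or is there a stop on the way? Where on the path does the energy reach its top, and how high is that top? How far have the two new carbon-carbon bonds come there?

The number of stages comes to be settled at the outset: the path has a single stage.

To follow the two contacts a yardstick is needed, and an energy scale as well. For the bonds, by bond order is meant the Wiberg bond order in the IAO basis. For the energies, unless something else is named, an energy here is an electronic energy at B3LYP-D3(BJ)/def2-SVP in the gas phase, and a barrier is counted from the complex of the two partners.

Now look at the two gaps that must close, one at each end of ethene, near the start of the stretch. In the calculation, 4% into the stretch of the path in which the bonds change, the electronic energy at B3LYP-D3(BJ)/def2-SVP in the gas phase stands at 1.2 kcal/mol above the complex of the two partners; C3-C8 is 2.73 Å long (bond order 0.10), C5-C9 is 2.69 Å long (0.11).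

The next thing to look for is the top of the energy profile. Where is it? The computed path shows that the transition state lies at 32% of the stretch of the path in which the bonds change. The same two distances and their bond orders are what to read there: 32% into the stretch of the path in which the bonds change, the electronic energy at B3LYP-D3(BJ)/def2-SVP in the gas phase stands at 3.3 kcal/mol above the complex of the two partners; C3-C8 is 2.48 Å long (bond order 0.24), C5-C9 is 2.35 Å long (0.30).

How does that place rank on the scale of bond change? Here judged by how far the bond changes have come, the transition state is early.

Is one of the two new bonds further on than the other at that point? According to the computed bond orders, at the transition state, C5-C9 and C3-C8 are about equally far along.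

What remains is the height of the top. The path itself yields a barrier in electronic energy above the complex of the two partners at B3LYP-D3(BJ)/def2-SVP in the gas phase that comes to 3.3 kcal/mol. A second energy evaluation on the same geometries comes out as a barrier in electronic energy above the complex of the two partners at ωB97M-V/def2-TZVP//B3LYP-D3(BJ)/def2-SVP in the gas phase that comes to 4.8 kcal/mol.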